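All four paths share their starting molecules, the diene `c1csc(/[CH:1]=[CH:6]/[CH:5]=[CH2:4])c1` and the dienophile `CO/[CH:2]=[CH:9]/C#N`. C1 of the diene carries the thiophene ring and C4 is its methylene end; on the dienophile, C2 carries the methoxy group and C9 the cyano group. The paths also share what happens inside these two molecules: C5-C6 rises to a double bond, C4-C5 and C6-C1 drop to a single bond, and C9-C2 drops to a single bond as well. At every transition state the reacting atoms form a ring of six atoms.

The fork lies in how the ends of the two molecules pair up. On the meta paths, written for the exo case as `c1csc(/[CH:1]=[CH:6]/[CH:5]=[CH2:4])c1.CO/[CH:2]=[CH:9]/C#N>>CO[C@@H:2]1[C@H:1](c2cccs2)[CH:6]=[CH:5][CH2:4][C@H:9]1C#N`, C4-C9 and C1-C2 form. On the ortho paths, written for the endo case as `c1csc(/[CH:1]=[CH:6]/[CH:5]=[CH2:4])c1.CO/[CH:2]=[CH:9]/C#N>>CO[C@@H:2]1[CH2:4][CH:5]=[CH:6][C@@H:1](c2cccs2)[C@H:9]1C#N`, C4-C2 and C1-C9 form. Each pairing comes as an exo and an endo path, named by the position of the cyano group, so four products stand at the end: `CO[C@H]1[C@H](C#N)CC=C[C@H]1c1cccs1` and `CO[C@@H]1[C@@H](C#N)CC=C[C@H]1c1cccs1` from the meta pairing, `CO[C@@H]1CC=C[C@@H](c2cccs2)[C@H]1C#N` and `CO[C@H]1CC=C[C@@H](c2cccs2)[C@@H]1C#N` from the ortho pairing. In the ortho products the ring carbon with the thiophene ring is bonded to the one with the cyano group; in the meta products it is bonded to the one with the methoxy group.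

What stays open can be put as questions. How far has each pair of new bonds come at its transition state? How high is each barrier? Which of the four paths has the lowest one?

Begin with the exo meta path. C4-C9 at the transition state of the exo meta path, 2.14 Å, is shorter than C1-C2, 2.22 Å. For the progress of these bonds, the bond orders are of Wiberg's kind, in the IAO basis, at B3LYP-D3(BJ)/def2-SVP. On this path, the two forming bonds have made 41% of their change in bond order on average at the transition state of the exo meta path. The optimised saddle point of the endo ortho path has lengths of 2.02 Å for C4-C2 and 2.42 Å for C1-C9 at the transition state of the endo ortho path, and there the two forming bonds have made 40% of their change in bond order on average. Turning to the endo meta path, C1-C2 at the transition state of the endo meta path, 2.27 Å, is longer than C4-C9, 2.11 Å, and the two forming bonds have made 41% of their change in bond order on average at the transition state of the endo meta path. The exo ortho structure shows lengths of 1.94 Å for C4-C2 and 2.56 Å for C1-C9 at the transition state of the exo ortho path, and the two forming bonds have made 39% of their change in bond order on average.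

Now the heights of these four saddle points. The level is ωB97M-V/def2-TZVP//B3LYP-D3(BJ)/def2-SVP in the gas phase, the energies are given in electronic energy and a barrier is counted from the separated molecules, unless something else is named. The exo meta path has a barrier of 26.0 kcal/mol in electronic energy above the separated molecules at ωB97M-V/def2-TZVP//B3LYP-D3(BJ)/def2-SVP in the gas phase on the exo meta path. The endo ortho path comes to a barrier of 25.2 kcal/mol in electronic energy above the separated molecules at ωB97M-V/def2-TZVP//B3LYP-D3(BJ)/def2-SVP in the gas phase on the endo ortho path. The endo meta path shows a barrier of 26.7 kcal/mol in electronic energy above the separated molecules at ωB97M-V/def2-TZVP//B3LYP-D3(BJ)/def2-SVP in the gas phase on the endo meta path. For the exo ortho path the calculation yields a barrier of 23.7 kcal/mol in electronic energy above the separated molecules at ωB97M-V/def2-TZVP//B3LYP-D3(BJ)/def2-SVP in the gas phase on the exo ortho path.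

The lowest barrier in electronic energy above the separated molecules at ωB97M-V/def2-TZVP//B3LYP-D3(BJ)/def2-SVP in the gas phase in the series is 23.7 kcal/mol, on the exo ortho path. Within the ortho pairing, the exo ortho path is favoured over the endo ortho path, of the paths computed, and from the exo ortho path to the endo ortho path the barrier in electronic energy above the separated molecules at ωB97M-V/def2-TZVP//B3LYP-D3(BJ)/def2-SVP in the gas phase goes up by 1.5 kcal/mol, from 23.7 kcal/mol to 25.2 kcal/mol. Within the meta pairing, the barrier in electronic energy above the separated molecules at ωB97M-V/def2-TZVP//B3LYP-D3(BJ)/def2-SVP in the gas phase on the endo meta path, 26.7 kcal/mol, and that on the exo meta path, 26.0 kcal/mol, are about the same. Across the two pairings, the barrier in electronic energy above the separated molecules at ωB97M-V/def2-TZVP//B3LYP-D3(BJ)/def2-SVP in the gas phase on the exo meta path, 26.0 kcal/mol, and that on the endo ortho path, 25.2 kcal/mol, are about the same. The four paths span a range of 3.0 kcal/mol between the lowest and the highest value of the barrier in electronic energy above the separated molecules at ωB97M-V/def2-TZVP//B3LYP-D3(BJ)/def2-SVP in the gas phase in the series.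

What sets the transition states apart? Where does each stand along its path? The transition state of the exo ortho path is early, and the transition state of the endo ortho path is early. The transition state of the exo meta path is central, and the transition state of the endo meta path is central. How evenly do the two new bonds share the change? In rising order of the synchronicity at the transition state: the exo ortho path, 0.61; the endo ortho path, 0.73; the endo meta path, 0.87, and the exo meta path, 0.92, about the same. On the ortho paths, which of the two new bonds has come further? C4-C2 is further along than C1-C9 at the transition state of the exo ortho path, and C4-C2 is further along than C1-C9 at the transition state of the endo ortho path.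

One question remains, on the four products: what energy separates each from the starting molecules? In rising order of the reaction energy in electronic energy between the separate, relaxed molecules of the two sides at ωB97M-V/def2-TZVP//B3LYP-D3(BJ)/def2-SVP in the gas phase: the endo meta path, -37.9 kcal/mol; the exo ortho path, -36.6 kcal/mol, and the endo ortho path, -36.4 kcal/mol, and the exo meta path, -36.3 kcal/mol, about the same.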